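`c1cncc([C:7]2=[CH:8][CH2:9]O[CH2:3]2)c1>>c1cncc(-[c:7]2[cH:8][cH:9]o[cH:3]2)c1.[H][H]`

`c1cc([C:7]2=[CH:8][CH2:9]O[CH2:3]2)co1>>c1cc(-[c:7]2[cH:8][cH:9]o[cH:3]2)co1.[H][H]`

As drawn, from left to right, either reaction is a loss of dihydrogen from a five-membered ring (a 1,4-elimination across the ring).

The 3-pyridyl member and the 3-furyl member differ in one group, the ring attached to C7. In the 3-pyridyl member that group is a six-membered pyridine ring, bonded through a carbon separated from the nitrogen by one ring atom. In the 3-furyl member it is a five-membered furan ring, bonded through a carbon separated from the oxygen by one ring atom. Each reactant otherwise has the same five-membered ring, built from C7, C8, C9, C3 and one oxygen, with a double bond between C7 and C8. The oxygen links C9 and C3, and each of these two carbons gives up one hydrogen: H9 from C9, H3 from C3. In both members one bond forms, H3-H9, and two break, H3-C3 and C9-H9. C3-C7 and C8-C9 each rise to a double bond, and C7-C8 drops to a single bond. The changed group stands on C7, an atom that keeps all its drawn neighbours and is bonded directly to C3, which loses H3. The products are dihydrogen and a furan ring that carries the unchanged group on C7.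

Both levels use one set of geometries, optimised at B3LYP-D3(BJ)/def2-SVP; which barrier is the lower is said only for gaps over 1.0 kcal/mol; all barriers here are electronic energies in the gas phase; either member's barrier starts from the reactant at its lowest located minimum. At B3LYP-D3(BJ)/def2-SVP, the 3-pyridyl member has a barrier of 51.4 kcal/mol and the 3-furyl member one of 52.4 kcal/mol; with 1.0 kcal/mol between the two, the barriers are too close to call. The barriers at ωB97M-V/def2-TZVP are 54.1 kcal/mol for the 3-pyridyl member and 55.3 kcal/mol for the 3-furyl member; between the two lies a gap of 1.2 kcal/mol, the 3-pyridyl member being the lower. The change from B3LYP-D3(BJ)/def2-SVP to ωB97M-V/def2-TZVP moves the 3-pyridyl member's barrier by +2.7 kcal/mol and the 3-furyl member's by +2.9 kcal/mol; the gap between the two, counted as the 3-furyl member's barrier less the 3-pyridyl member's, changes from +1.0 kcal/mol to +1.2 kcal/mol, by 0.2 kcal/mol. Taking the counted pairs of the class together, 213 pairs of 178 reactions, barriers move by 2.7 kcal/mol in the median, gaps by 0.1 kcal/mol, each taken without its sign; in eight of ten pairs the gap moves by 0.3 kcal/mol at most; among the 60 pairs with a called gap at B3LYP-D3(BJ)/def2-SVP the order is the same at ωB97M-V/def2-TZVP for 56, the other way round for none and too close to call for 4; this pair is among those counted. When a further pair of the class is taken up, what the gap is at B3LYP-D3(BJ)/def2-SVP serves as the estimate at ωB97M-V/def2-TZVP, and eight of ten stay within 0.3 kcal/mol of that; the barriers themselves move at least twice as far: 2.7 kcal/mol in the median against 0.1 kcal/mol; what is counted is what the change of level does to a pair's gap, not the error of either level. This pair's own move of the gap, 0.2 kcal/mol, lies within the 0.3 kcal/mol that covers eight cases of ten; too close to call at B3LYP-D3(BJ)/def2-SVP, the pair's order is called at ωB97M-V/def2-TZVP: the 3-pyridyl member has the lower barrier.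

How often such an estimate holds was counted on some computed cases of the class; for further cases it may hold less often.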